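The reactant `[H]/N=[C:8](\N)[NH:6]C/[N:1]=[N:3]/[H]` is a chain. At one end stands a guanidine unit: the carbon C8 carries an imine nitrogen, an amino group and the secondary amine nitrogen N6. N6 is joined through a methylene group to N1, and N1 is doubly bonded to N3, which bears a hydrogen. In the product `[H]/N=[C:8](\N)[NH:3][N:1]1C[NH:6]1` the methylene carbon, N1 and N6 make up a three-membered ring, and the guanidine carbon hangs on N3 outside that ring. Reading one structure against the other gives the list of changes. C8-N3 forms. N6-N1 forms. N6-C8 breaks. N1-N3 drops to a single bond. The four reacting atoms N1, N3, C8 and N6 close a ring of four atoms at the transition state, so the guanidine carbon passes from one nitrogen to another while the small ring is made.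

From the structures alone, the forecaster reasoned that the lone pair on N6 would turn toward N1 and start the new nitrogen-nitrogen bond. It reasoned that this would push electron density along the azo unit onto N3, which should then attack C8. The forecaster thought that the bond between N6 and C8 is costly to cut, so it expected that cleavage to be put off until the new bond to C8 could pay for it. The forecaster concluded that N6-N1 would change before N6-C8, and it pictured a path in two stages through one saddle point. For the height of the barrier, the forecaster argued that a three-membered ring is built while the azo double bond and the conjugation of the guanidine are given up. It judged that the product would gain no great stabilisation, so the transition state should lie late.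

Two conventions come before the numbers. For the bonds, bond orders are Wiberg bond orders in the IAO basis. For the energies, the level is B3LYP-D3(BJ)/def2-SVP in the gas phase and the energies are given in electronic energy, unless something else is named; a barrier is counted from the minimum at the reactant end of the path.

The place to look along the path is the four-atom ring, where two contacts close while one bond opens. Near the middle of the change all three can be read side by side: 49% into the stretch of the path in which the bonds change, the electronic energy at B3LYP-D3(BJ)/def2-SVP in the gas phase stands at 89.7 kcal/mol above the minimum at the reactant end of the path; C8-N3 is 1.77 Å long (bond order 0.53), N6-N1 is 1.68 Å long (0.61), N6-C8 is 1.61 Å long (0.74). How do the two forming bonds stand to each other? In the calculation, along the path N6-N1 and C8-N3 change together. On the sequence of ring closure and cleavage, the blind forecast that N6-N1 would change before N6-C8 along the path has the numbers leaning in its favour: they put N6-N1 ahead, though not by enough on every measure for a firm call. As to the number of stages, the forecast that the path would run in two stages does not hold: along the path the bonds change in one stage.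

The next question is where the top of the profile lies and how high it is. Concerning the position of the saddle point, the forecast that the transition state would be late holds: judged by how far the bond changes have come, the transition state is late. The path passes over a 92.6 kcal/mol barrier in electronic energy above the minimum at the reactant end of the path at B3LYP-D3(BJ)/def2-SVP in the gas phase. A single-point energy on the same geometries yields an 89.0 kcal/mol barrier in electronic energy above the minimum at the reactant end of the path at ωB97M-V/def2-TZVP//B3LYP-D3(BJ)/def2-SVP in the gas phase. The blind forecast of 45.0 kcal/mol for the barrier in electronic energy above the minimum at the reactant end of the path at B3LYP-D3(BJ)/def2-SVP in the gas phase came out 47.6 kcal/mol too low.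

What remains to look at is the far end of the stretch, where the three-membered ring and the new link from C8 to N3 can be inspected beside the old link from N6 to C8: 99% into the stretch of the path in which the bonds change, the electronic energy at B3LYP-D3(BJ)/def2-SVP in the gas phase stands at 60.7 kcal/mol above the minimum at the reactant end of the path; C8-N3 is 1.50 Å long (bond order 0.93), N6-N1 is 1.46 Å long (0.97), N6-C8 is 2.10 Å long (0.10).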